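Student: When somebody quotes the barrier of this cycloaddition, which number do they mean?

Tutor: Start with the drawn structures. In `COc1ccc([C:6]#[N+:5][CH2-:1])cc1` the methylene end C1 carries the formal negative charge, N5 the positive one, and C6 bears the methoxyphenyl ring. In `CC[C:7]#[CH:9]` C7 carries the ethyl group and C9 only a hydrogen. C6-C7 forms and C1-C9 forms, so a ring closes, and `CC[C:7]1=[CH:9][CH2:1][N:5]=[C:6]1c1ccc(OC)cc1` is drawn with five ring atoms. The triple bond C7-C9 drops to a double bond in the product, and so does the triple bond N5-C6.

From the structures alone, the forecaster reasoned that the dipole is very reactive and that such dipoles should cross low barriers even with a plain alkyne. It thought that the ethyl group would make the alkyne a slightly poorer acceptor of electrons, and that the methoxy group would enrich the dipole. The forecaster argued that an alkyne should ask a little more than an alkene would. For the reaction energy, the forecaster reasoned that two new sigma bonds and the loss of charge separation should release much energy, though it expected some restraint from a product ring that is a plain imine and alkene.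

Now an energy is needed, and a convention with it: what follows is electronic energy at ωB97M-V/def2-TZVP on geometries from B3LYP-D3(BJ)/def2-SVP in the gas phase wherever nothing else is named, with each barrier counted from the separated molecules. On that footing the saddle point has a barrier in electronic energy above the separated molecules at ωB97M-V/def2-TZVP//B3LYP-D3(BJ)/def2-SVP in the gas phase that comes to 9.3 kcal/mol. Concerning the height of this climb, the blind forecast of 11.0 kcal/mol for the barrier in electronic energy above the separated molecules at ωB97M-V/def2-TZVP//B3LYP-D3(BJ)/def2-SVP in the gas phase was 1.7 kcal/mol too high, which counts as a hit. The blind forecast of -68.0 kcal/mol for the reaction energy in electronic energy between the separate, relaxed molecules of the two sides at ωB97M-V/def2-TZVP//B3LYP-D3(BJ)/def2-SVP in the gas phase was 25.1 kcal/mol too high.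

That is one number for this saddle point; the others come from changing the kind of energy. With the vibrational ground level included, going from electronic energy to electronic energy with zero-point energy at B3LYP-D3(BJ)/def2-SVP in the gas phase moves the barrier, counted from the separated molecules, by 0.8 kcal/mol, which counts as about the same. As for the thermal terms, going from electronic energy to enthalpy at B3LYP-D3(BJ)/def2-SVP in the gas phase moves the barrier, counted from the separated molecules, by 0.6 kcal/mol, which counts as about the same. Then comes the free energy: going from electronic energy to free energy (harmonic, 1 atm) at B3LYP-D3(BJ)/def2-SVP in the gas phase raises the barrier, counted from the separated molecules, by 12.4 kcal/mol. The calculation then yields a barrier in free energy (harmonic, 1 atm) above the separated molecules at ωB97M-V/def2-TZVP//B3LYP-D3(BJ)/def2-SVP in the gas phase that comes to 21.7 kcal/mol. If the low vibrations are handled in the other way, the same saddle point has a barrier in free energy (low modes after Grimme, 1 atm) above the separated molecules at ωB97M-V/def2-TZVP//B3LYP-D3(BJ)/def2-SVP in the gas phase that comes to 22.8 kcal/mol.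

Now the standard state. For a dissolved species the free energy is referred to a concentration of one mole per litre, whereas a gas is referred to a pressure of one atmosphere. Referred to that concentration, the answer to your question becomes a barrier in free energy (low modes after Grimme, 1 M) above the separated molecules at ωB97M-V/def2-TZVP//B3LYP-D3(BJ)/def2-SVP in the gas phase that comes to 20.9 kcal/mol.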